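I take the step as drawn: `CCC[C:2]#[N+:1][S-:8].NC(=O)[CH:9]=[CH2:6]>>CCC[C:2]1=[N:1][S:8][C@H:9](C(N)=O)[CH2:6]1`. The forecaster thought at once of a linear dipole adding across a carbon-carbon double bond.

The step drawn here, read from left to right, is a 1,3-dipolar cycloaddition of a nitrile sulfide to an alkene.

Partner A is `CCC[C:2]#[N+:1][S-:8]`, which bears N1, C2 and S8, and partner B is `[CH2:6]=[CH:9]C(N)=O`, which bears C6 and C9.

I read the drawing before anything else. Partner A carries a propyl chain on C2. N1 stands between C2 and S8, with a formal positive charge on N1 and a formal negative charge on S8. Partner B carries the amide group on C9, and C6 is its methylene end. Two new bonds must form: C2 joins C6, and S8 joins C9. C6-C9 drops to a single bond. C2-N1 drops to a double bond. The product is a five-membered ring. That much I can commit to from the structures alone.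

Now the forecaster's reasoning. The forecaster reasoned that C2 was the electrophilic end of the dipole. It argued that the amide group would polarise the alkene and leave C6 the most electron-deficient carbon. That pairing should make C2-C6 the tighter contact at the saddle point. The large radius of sulfur should keep S8-C9 long even with real interaction. The forecaster judged the dipole reactive and high in energy. It concluded that the addition should be strongly exothermic because the triple bond would be consumed. It expected an early transition state, and it reasoned that the barrier should be low.

I leave the forecast there and turn to the calculation, one item at a time. Geometry comes first, with the bond between C2 and C6. The optimised structure has C2-C6 measuring 2.18 Å at the transition state. The forecast of 2.20 Å for C2-C6 was 0.02 Å too long, which counts as a hit.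

I move to the sulfur contact. The same saddle point has S8-C9 measuring 2.81 Å. The forecast of 2.55 Å for S8-C9 was 0.26 Å too short.

For scale I want the finished ring. Its two new bonds stand at C2-C6 measuring 1.52 Å at the product end of the path and S8-C9 measuring 1.85 Å.

Lengths alone leave me short of an answer. How far have the bonds come? By bond order is meant the Wiberg bond order in the IAO basis, by charge the IAO charge, at B3LYP-D3(BJ)/def2-SVP. At the saddle point I find a C2-C6 bond order of 0.30 at the transition state and an S8-C9 bond order of 0.22. The bonds already present stand at a C2-N1 bond order of 2.19 and a C6-C9 bond order of 1.62. The two forming bonds have made 26% of their change in bond order on average. The blind forecast that the transition state would be early holds: this is an early transition state. Along the path the bonds change in one stage.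

Next I follow the charge between the two molecules. Partner A has given up 0.06 e of charge at the transition state, and partner B has taken up 0.06 e of charge at the transition state.

Energy is the remaining question, and I need its terms straight. Energies are given in electronic energy at M06-2X/def2-TZVP//B3LYP-D3(BJ)/def2-SVP in the gas phase, unless something else is named, and a barrier is counted from the complex of the two partners. I start with what it costs to reach the saddle point. For the first molecule I note an electronic distortion energy of partner A of 13.5 kcal/mol at B3LYP-D3(BJ)/def2-SVP in the gas phase. For the second I note an electronic distortion energy of partner B of 4.2 kcal/mol at B3LYP-D3(BJ)/def2-SVP in the gas phase. Against these stands an electronic interaction energy of -18.9 kcal/mol between the two distorted partners at the transition state at B3LYP-D3(BJ)/def2-SVP in the gas phase.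

Now the two ends of the step. Between them lies a -32.8 kcal/mol reaction energy in electronic energy between the minima at the two ends of the path at M06-2X/def2-TZVP//B3LYP-D3(BJ)/def2-SVP in the gas phase.

That brings me to the climb itself, and the calculation gives a barrier of 18.3 kcal/mol in electronic energy above the complex of the two partners at M06-2X/def2-TZVP//B3LYP-D3(BJ)/def2-SVP in the gas phase. The blind forecast of 12.0 kcal/mol for the barrier in electronic energy above the complex of the two partners at M06-2X/def2-TZVP//B3LYP-D3(BJ)/def2-SVP in the gas phase was 6.3 kcal/mol too low.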